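I start at the reactant end of the path, where every bond is still as drawn. The reaction I have to run is `CC[C:1](C)=[N+:6]=[N-:2].c1coc([C:5]#[CH:9])n1>>CC[C@@:1]1(C)[N:6]=[N:2][CH:9]=[C:5]1c1ncco1`. As drawn, from left to right, this step is a 1,3-dipolar cycloaddition of a diazo compound to an alkyne.

I take the left partner apart, the diazo compound `CC[C:1](C)=[N+:6]=[N-:2]`. C1 carries a methyl group and an ethyl group. It is double-bonded to N6, and N6 is double-bonded to N2. That gives me a chain of three atoms: C1, N6, N2.

Now the right partner, `c1coc([C:5]#[CH:9])n1`. C5 and C9 share a triple bond. C9 is the terminal carbon and carries one hydrogen. C5 is attached to a five-membered ring that holds one oxygen and one nitrogen. The attachment is at the ring carbon between those two atoms. As drawn, that ring keeps all its bonds.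

One term comes before I read the product: the charges are IAO charges and the bond orders are of Wiberg's kind, in the IAO basis.

The product is `CC[C@@:1]1(C)[N:6]=[N:2][CH:9]=[C:5]1c1ncco1`. I read off the new connections. C1 bonds to C5. N2 bonds to C9. Those are the two bonds that form, and no bond breaks. The chain C1, N6, N2, C9, C5 closes into a five-membered ring. C1-N6 drops to a single bond. C5-C9 drops to a double bond. C1 ends up with four different groups: the methyl, the ethyl, N6 and C5.

Energies need their terms too: the setting, unless another is named: electronic energy, B3LYP-D3(BJ)/def2-SVP, the gas phase, with a barrier measured from the complex of the two partners.

The pairs to watch are C1 with C5 and N2 with C9. Once 1% of the stretch of the path in which the bonds change lies behind, the electronic energy at B3LYP-D3(BJ)/def2-SVP in the gas phase has come to 5.4 kcal/mol above the complex of the two partners; C1-C5 measures 2.75 Å (bond order 0.06), N2-C9 measures 2.63 Å (0.07).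

Where does the transition state lie? 34% of the stretch of the path in which the bonds change lies before the transition state.

How high does it stand? The calculation gives a barrier of 10.4 kcal/mol above the complex of the two partners, in electronic energy at B3LYP-D3(BJ)/def2-SVP in the gas phase. Beside it I place a barrier of 11.8 kcal/mol above the complex of the two partners, in electronic energy at ωB97M-V/def2-TZVP//B3LYP-D3(BJ)/def2-SVP in the gas phase.

What do C1-C5 and N2-C9 look like there? Once 34% of the stretch of the path in which the bonds change lies behind, the electronic energy at B3LYP-D3(BJ)/def2-SVP in the gas phase has come to 10.4 kcal/mol above the complex of the two partners; C1-C5 measures 2.37 Å (bond order 0.24), N2-C9 measures 2.29 Å (0.26).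

Is this transition state early or late? Early or late is judged here by the bond orders: on average the two forming bonds have come 23% of their way at the transition state (early under 40%, late over 60%), which makes it early; the place on the way, in per cent of the stretch, is a second measure.

The path has a single stage.

I move on along the path. My eyes stay on C1-C5 and N2-C9. Once 97% of the stretch of the path in which the bonds change lies behind, the electronic energy at B3LYP-D3(BJ)/def2-SVP in the gas phase has come to 43.1 kcal/mol below the complex of the two partners; C1-C5 measures 1.63 Å (bond order 0.93), N2-C9 measures 1.54 Å (1.02).

One caution: the point at 97% of that stretch is not the path's end: its energy stands 13.1 kcal/mol above the minimum at the product end of the path. The step has a reaction energy that comes to -56.2 kcal/mol between the minima at the two ends of the path, in electronic energy at B3LYP-D3(BJ)/def2-SVP in the gas phase.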